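Start at the reactant end of the path, where every bond still stands as drawn on the left: `CC(=O)[N-:4]/[N+:2](C)=[N:6]/C(F)(F)F.C[CH:9]=[CH2:7]>>CC(=O)[N:4]1[N:2](C)[N:6](C(F)(F)F)[C@@H:9](C)[CH2:7]1`. As drawn, from left to right, this step is a 1,3-dipolar cycloaddition of an azimine to an alkene.

Left side, one molecule at a time. The azimine `CC(=O)[N-:4]/[N+:2](C)=[N:6]/C(F)(F)F` is an open chain of three nitrogens, N4, N2 and N6, with formal charges on two of them: minus on N4, plus on the central N2. N2 is double-bonded to N6 and single-bonded to N4. Each nitrogen carries one substituent. N4 bears an acetyl group, with its carbonyl carbon directly on that reacting atom. N2 bears a methyl group. N6 bears a trifluoromethyl group, a carbon with three fluorines directly on that reacting atom. The alkene is propene, `[CH2:7]=[CH:9]C`. C9 is its inner alkene carbon, with one hydrogen and the methyl group, and C7 is the methylene end, with two hydrogens.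

Now the right side, `CC(=O)[N:4]1[CH2:7][C@H:9](C)[N:6](C(F)(F)F)[N:2]1C`. Two bonds form: N6-C9 and N4-C7. So the chain end with the trifluoromethyl group ends up on the methyl-bearing alkene carbon, and the chain end with the acetyl group on the methylene carbon. N6-N2 drops to a single bond, and C9-C7 drops to a single bond. N4-N2 is drawn single on both sides. The product is a saturated ring of five atoms, running N4, N2, N6, C9, C7 and closing back on N4, and it carries no formal charges. All three substituents stay on their nitrogens, so N2 with its methyl group sits between the nitrogen with the acetyl group and the nitrogen with the trifluoromethyl group. C9 keeps its methyl group and its hydrogen and is drawn as a stereocentre. C7 is now a ring methylene between C9 and N4.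

At the saddle point the reacting atoms N4, N2, N6, C9 and C7 form a ring of five atoms, and the shape is exo, with the methyl group on C9 as the reference group. How far have N6-C9 and N4-C7 got at that point, and how high is it?

Energies are electronic, at B3LYP-D3(BJ)/def2-SVP in the gas phase, counted from the complex of the two partners; how far a bond has come means the share made of its change in Wiberg bond order between the path's two ends. 10.8 kcal/mol up to the saddle point, -34.9 kcal/mol from end to end of the path. The saddle point has N6-C9 at 2.19 Å (bond order 0.33) and N4-C7 at 2.13 Å (bond order 0.36). There the two forming bonds have come 36% of their way on the mean; in its class, 227 steps computed alike, the median is 38% and eight of ten lie between 33% and 41%: this step lies inside that span. Halved at the median of their reaction energies, -29.2 kcal/mol, these steps show a median of 37% at the saddle points of the more downhill half and of 39% in the other half: in this class the bonds have come less far at the saddle points of the more downhill steps; this step is of the more downhill half. Its class beside two others computed alike, in the order of their median reaction energies; each gives that median and the median of how far the bonds have come at the saddle points: a 1,3-dipolar cycloaddition of a carbonyl oxide to an alkene, 105 steps: -52.4 kcal/mol, 21%; this step's class, 227 steps: -29.2 kcal/mol, 38%; a Diels-Alder reaction of an azine with an alkene, 422 steps: -5.7 kcal/mol, 42%. Within 5 points of the median of this step's class: there lie eight of ten or more of its steps, and so much a next step of the class has to allow for; less far the more downhill that next step is. At the more reliable ωB97M-V/def2-TZVP the median reaction energy for the Diels-Alder reaction of an azine with an alkene would be about -12 kcal/mol in place of -5.7 kcal/mol.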